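`N#CC[N:3]=[N+:6]=[N-:7].C[C:2](C)=[CH:9]C1CC1`

Start with the ring of five atoms in which the bonds change: N3, N6 and N7 of the azide, C2 and C9 of the alkene. Keep those five in view as you read the step: `N#CC[N:3]=[N+:6]=[N-:7].C[C:2](C)=[CH:9]C1CC1>>C[C:2]1(C)[N:7]=[N:6][N:3](CC#N)[C@H:9]1C1CC1`

What do you see at the ends of the two molecules? C2 carries two methyl groups, C9 carries the cyclopropyl group, and N3 carries the cyanomethyl group. N3-C9 forms as a new bond, and N7-C2 forms as a new bond. C9-C2 drops to a single bond, and N3-N6 drops to a single bond.

The step drawn here, read from left to right, is a 1,3-dipolar cycloaddition of an azide to an alkene.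

So how high is the barrier? And which number do you quote when the kind of energy, the level or the medium changes? First fix the convention: unless something else is named, barriers are counted from the separated molecules and given in electronic energy, in the gas phase, at ωB97M-V/def2-TZVP//B3LYP-D3(BJ)/def2-SVP. For this step the calculation finds a barrier that comes to 17.6 kcal/mol in electronic energy above the separated molecules at ωB97M-V/def2-TZVP//B3LYP-D3(BJ)/def2-SVP in the gas phase.

Now walk away from the bare electronic energy, one kind at a time. The next entry is a barrier that comes to 18.7 kcal/mol in electronic energy with zero-point energy above the separated molecules at ωB97M-V/def2-TZVP//B3LYP-D3(BJ)/def2-SVP in the gas phase. What about enthalpy? The step has a barrier that comes to 18.1 kcal/mol in enthalpy above the separated molecules at ωB97M-V/def2-TZVP//B3LYP-D3(BJ)/def2-SVP in the gas phase. And free energy? There you meet a barrier that comes to 32.2 kcal/mol in free energy (harmonic, 1 atm) above the separated molecules at ωB97M-V/def2-TZVP//B3LYP-D3(BJ)/def2-SVP in the gas phase. Treat the low modes differently and you arrive at a barrier that comes to 32.6 kcal/mol in free energy (low modes after Grimme, 1 atm) above the separated molecules at ωB97M-V/def2-TZVP//B3LYP-D3(BJ)/def2-SVP in the gas phase.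

One further choice remains. The standard state is the agreed concentration of each dissolved species, or pressure of each gas, to which a free energy refers. Change it and you have a barrier that comes to 30.3 kcal/mol in free energy (harmonic, 1 M) above the separated molecules at ωB97M-V/def2-TZVP//B3LYP-D3(BJ)/def2-SVP in the gas phase. With both choices made, the step shows a barrier that comes to 30.7 kcal/mol in free energy (low modes after Grimme, 1 M) above the separated molecules at ωB97M-V/def2-TZVP//B3LYP-D3(BJ)/def2-SVP in the gas phase.

Next, hold the structures still and change the level. Keeping the structures of the saddle point and of the minima on both sides as B3LYP-D3(BJ)/def2-SVP gave them, the barrier in electronic energy above the separated molecules in the gas phase is 11.1 kcal/mol at B3LYP-D3(BJ)/def2-SVP, 19.8 kcal/mol at B3LYP/6-31G(d), 9.9 kcal/mol at B3LYP-D3(BJ)/6-31G(d), 15.1 kcal/mol at M06-2X/6-31G(d) and 17.6 kcal/mol at ωB97M-V/def2-TZVP.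

How does each level stand against the one that made the geometries? In electronic energy in the gas phase, the change from B3LYP-D3(BJ)/def2-SVP to B3LYP/6-31G(d)//B3LYP-D3(BJ)/def2-SVP raises the barrier, counted from the separated molecules, by 8.7 kcal/mol. Now put the dispersion term back on that small basis: in electronic energy in the gas phase, the change from B3LYP-D3(BJ)/def2-SVP to B3LYP-D3(BJ)/6-31G(d)//B3LYP-D3(BJ)/def2-SVP lowers the barrier, counted from the separated molecules, by 1.2 kcal/mol. The remaining functional on that basis gives one further comparison: in electronic energy in the gas phase, the change from B3LYP-D3(BJ)/def2-SVP to M06-2X/6-31G(d)//B3LYP-D3(BJ)/def2-SVP raises the barrier, counted from the separated molecules, by 4.0 kcal/mol.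

Last comes the medium, with two continuum models for each of two solvents. What does the first model do? The barrier, counted from the separated molecules, rises by 2.1 kcal/mol on the way from the gas phase into a conductor-like polarizable continuum model of acetonitrile, at B3LYP-D3(BJ)/def2-SVP, in electronic energy. Its partner for the same solvent tells you that the barrier, counted from the separated molecules, rises by 1.4 kcal/mol on the way from the gas phase into the SMD (solvation model based on density) continuum model of acetonitrile, at B3LYP-D3(BJ)/def2-SVP, in electronic energy. Turn to the second solvent, and the barrier, counted from the separated molecules, rises by 1.2 kcal/mol on the way from the gas phase into a conductor-like polarizable continuum model of toluene, at B3LYP-D3(BJ)/def2-SVP, in electronic energy. With the other model of that solvent, the barrier, counted from the separated molecules, moves by 0.5 kcal/mol on the way from the gas phase into the SMD (solvation model based on density) continuum model of toluene, at B3LYP-D3(BJ)/def2-SVP, in electronic energy: the two values count as about the same.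

Where does the step lead? The step has a reaction energy of -24.5 kcal/mol in electronic energy between the minima at the two ends of the path at B3LYP-D3(BJ)/def2-SVP in the gas phase. The step shows a reaction energy of -30.1 kcal/mol in electronic energy between the minima at the two ends of the path at ωB97M-V/def2-TZVP//B3LYP-D3(BJ)/def2-SVP in the gas phase.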